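`C[N+:6]([CH-:4][C:9](C1OCCO1)=[CH2:3])=[CH2:7]>>C[N:6]1[CH:4]=[C:9](C2OCCO2)[CH2:3][CH2:7]1`

`C[N+:6]([CH-:4][C:9](C1CCC1)=[CH2:3])=[CH2:7]>>C[N:6]1[CH:4]=[C:9](C2CCC2)[CH2:3][CH2:7]1`

One class holds both reactions shown: taken from left to right as drawn, either one is a 1,5-electrocyclisation of a C-vinyl azomethine ylide.

The 1,3-dioxolan-2-yl member and the cyclobutyl member share one reacting skeleton, with the same labels in each. On the left-hand side of either reaction stands an open chain: the methylene carbon C7 is doubly bonded to N6, which carries a methyl group and a formal positive charge; N6 is joined to C4, a carbon bearing one hydrogen and a formal negative charge; C4 is joined to C9, which is doubly bonded to the methylene carbon C3. On the right-hand side stands a neutral five-membered ring, its atoms in the order N6, C4, C9, C3, C7. The right-hand side has one new bond, C3-C7, which closes this ring. The double bonds of the left-hand side are gone: N6-C7 drops to a single bond, and C9-C3 drops to a single bond, while C4-C9 rises to a double bond. The one group that is changed stands on C9. In the 1,3-dioxolan-2-yl member it is a five-membered ring of three carbons and two oxygens, joined through the carbon between the oxygens; in the cyclobutyl member it is a four-membered carbon ring, joined through one of its carbons. On both sides of each reaction this group sits directly on C9, an atom whose bonds change, and next to C3 and C4.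

Lower means more negative or less positive, and a lower member is named only where the two differ by more than 1.0 kcal/mol; only the medium changes; the reaction energies stay electronic and at B3LYP-D3(BJ)/def2-SVP; the four numbers rest on the structures optimised in the gas phase; either member's reaction energy is a difference between the reactant and the product, each at its lowest located minimum: right-hand side less left-hand side.

In the gas phase, -39.5 kcal/mol is computed as the reaction energy of the 1,3-dioxolan-2-yl member, -39.6 kcal/mol as that of the cyclobutyl member; the two differ by 0.1 kcal/mol: too close to call.

In a conductor-like polarizable continuum model of acetonitrile the reaction energy of the 1,3-dioxolan-2-yl member is -38.6 kcal/mol and that of the cyclobutyl member -37.5 kcal/mol: the 1,3-dioxolan-2-yl member is lower in reaction energy by 1.1 kcal/mol.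

The difference, the cyclobutyl member's reaction energy less the 1,3-dioxolan-2-yl member's, is itself a reaction energy: that of a formal exchange, the cyclobutyl member's reaction run forwards and the 1,3-dioxolan-2-yl member's run backwards.

On going from the gas phase to the conductor-like model of acetonitrile the reaction energy of the 1,3-dioxolan-2-yl member shifts by +0.9 kcal/mol, the one of the cyclobutyl member by +2.1 kcal/mol; the difference between the two changes by 1.2 kcal/mol, from -0.1 kcal/mol to +1.1 kcal/mol.

From 78 reactions of this class 122 pairs were formed and counted: the median sizes are 1.8 kcal/mol for the shift of a reaction energy and 0.7 kcal/mol for the change of a difference; in eight pairs out of ten the change stays at 1.5 kcal/mol or less; ranking is possible in the gas phase for 107 pairs: in the conductor-like model of acetonitrile the ranking comes out the same in 93, opposite in 1, too close to call in 13; this pair was itself counted.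

If the pair is a new one of this class, the difference in the conductor-like model of acetonitrile can be put equal to the one in the gas phase, a rule that is off by 1.5 kcal/mol or less eight times out of ten; the ranking is kept in 93 of 107 ranked pairs; one reaction energy alone shifts by 1.8 kcal/mol in the median, at least double the 0.7 kcal/mol of a difference; whether the continuum model is right in itself, these counts do not say.

This pair: a change of 1.2 kcal/mol in the difference, within the 1.5 kcal/mol that covers eight pairs in ten; and a ranking is possible in the conductor-like model of acetonitrile (the 1,3-dioxolan-2-yl member lower) but not in the gas phase.

How often such an estimate holds was counted on some computed cases of the class; for further cases it may hold less often.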